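How far have the two new ring bonds come at the top of the climb, and has one of them got further than the other?

The step on the page is `COC(=O)[C:1](C)=[N+:3]=[N-:5].C[C:8](C)=[S:9]>>COC(=O)[C@@:1]1(C)[N:3]=[N:5][C:8](C)(C)[S:9]1`. The step drawn here, read from left to right, is a 1,3-dipolar cycloaddition of a diazo compound to a thiocarbonyl group. Partner A is `COC(=O)[C:1](C)=[N+:3]=[N-:5]`, which bears C1, N3 and N5, and partner B is `C[C:8](C)=[S:9]`, which bears C8 and S9.

Start with the drawing. C1 carries a methyl group and the ester group, and it is double-bonded to N3. N3 has a formal positive charge, and N5, at the end of the chain, has a formal negative charge. C8 carries two methyl groups and is double-bonded to S9. Two bonds form: C1-S9 and N5-C8. C1-N3 drops to a single bond, and S9-C8 drops to a single bond. The product is a five-membered ring made of C1, N3, N5, C8 and S9, with the ester group and a methyl group still on C1 and both methyl groups still on C8. What is open can be put plainly. How long are the new contacts at the saddle point? How much of the old bonding is left there? Which way does charge move? What does it cost to bend each partner into shape? How high is the barrier, and where does the step end?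

Charges are IAO charges and bond orders are Wiberg bond orders in the IAO basis. The saddle point has 2.48 Å for C1-S9 and 2.13 Å for N5-C8 at the transition state. In the closed ring the two new bonds have C1-S9 measuring 1.85 Å at the product end of the path and N5-C8 measuring 1.48 Å.

Now the bond orders of the new contacts. The bond order of C1-S9 at the transition state, 0.31, and that of N5-C8, 0.35, are about the same. C1-S9 has covered 33% of the way to its product bond order at the transition state, and N5-C8 has covered 36% of the way to its product bond order. N5-C8 and C1-S9 are about equally far along at the transition state. The path runs in one stage. This is an early transition state.

And the bonds of the starting molecules? The same structure has a C1-N3 bond order of 1.28 at the transition state, an S9-C8 bond order of 1.47 and an N3-N5 bond order of 2.24.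

Next, the charges on the two carbons that take part. The path opens with a charge of -0.11 e on C1 at the reactant end of the path and then reaches a charge of 0.01 e on C1 at the transition state. The other carbon starts with a charge of 0.00 e on C8 at the reactant end of the path and then reaches a charge of -0.05 e on C8 at the transition state.

Now the energy. Barriers are counted from the complex of the two partners; unless something else is named they are given in electronic energy, in the gas phase, at B3LYP-D3(BJ)/def2-SVP. How high is the climb? Here, keeping the structures of the saddle point and of the minima on both sides as B3LYP-D3(BJ)/def2-SVP gave them, the barrier in electronic energy above the complex of the two partners in the gas phase is 10.9 kcal/mol at B3LYP-D3(BJ)/def2-SVP, 12.1 kcal/mol at B3LYP-D3(BJ)/def2-TZVP, 11.4 kcal/mol at M06-2X/6-31G(d) and 13.9 kcal/mol at ωB97X-D/6-311+G(d,p).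

What is paid for the bending? The electronic distortion energy of partner A at B3LYP-D3(BJ)/def2-SVP in the gas phase, 17.1 kcal/mol, is larger than that of partner B, 6.5 kcal/mol. Against that stands an electronic interaction energy of -20.7 kcal/mol between the two distorted partners at the transition state at B3LYP-D3(BJ)/def2-SVP in the gas phase.

Where does the step end? The calculation arrives at a reaction energy in electronic energy between the minima at the two ends of the path at B3LYP-D3(BJ)/def2-SVP in the gas phase that comes to -16.6 kcal/mol. With the geometries unchanged, a better level, ωB97M-V/def2-TZVP, gives this step a reaction energy of -25.0 kcal/mol.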